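Hydroxyl, amino and hydroperoxy groups sit on or next to the reacting atoms of the step `C[CH:8](O)[CH:7](O)[CH:1](N)[O:4]O>>C[CH:8](O)[CH:1](N)[CH:7](O)[O:4]O`. A carbon-carbon bond forms, a carbon-oxygen bond forms, a carbon-carbon bond breaks and a carbon-oxygen bond breaks: this step and the other members of its class, steps that start from one molecule, taken from two public data sets and computed anew, share this pattern of bonds. Of a structure only the changing bonds, and which of them have an atom in common, decide on membership; 10 non-hydrogen atoms is the largest member's size. The reactant is an open chain of four carbon atoms with a hydroperoxy group at one end, attached to C1 through O4. C1 carries this group, an amino group and one hydrogen. Its neighbour C7 carries a hydroxyl group and one hydrogen. C8, bonded to C7, carries a hydroxyl group, one hydrogen and the methyl group that ends the chain. O4 is bonded to the second oxygen of the hydroperoxy group, which bears a hydrogen. Four bonds change among these atoms: C7-C8 and C1-O4 break, and C1-C8 and C7-O4 form. At the saddle point the reacting atoms stand in the order C1, C8, C7, O4 around a ring of four atoms, with forming and breaking bonds alternating. The product is again an open chain of four carbon atoms, with the new bonds C1-C8 and C7-O4: C1 bears the amino group between C8 and C7, and C7, at the end of the chain, bears its hydroxyl group and the hydroperoxy group. On geometries from B3LYP-D3(BJ)/def2-SVP throughout: electronic energies in the gas phase, with barriers from the minimum at the reactant end of the path. At B3LYP/def2-SVP this step's barrier is 77.6 kcal/mol, at B3LYP-D3(BJ)/def2-SVP 77.4 kcal/mol: a move by -0.2 kcal/mol. The class's own record, 95 steps computed alike: a median move of -0.6 kcal/mol, eight of ten from -1.2 kcal/mol to 0.0 kcal/mol: this step lies inside that span. The barrier at B3LYP/def2-SVP with the class's median added came within 0.6 kcal/mol of the barrier at B3LYP-D3(BJ)/def2-SVP in eight of ten or more of these steps: allow for as much on a next step of the class. 0.2 kcal/mol is this step's miss with nothing added, 0.4 kcal/mol its miss with the median added (77.6 kcal/mol gives 77.0 kcal/mol, against 77.4 kcal/mol at B3LYP-D3(BJ)/def2-SVP); the second is within the allowance; for this one step adding the median widens the miss. This step belongs to the 95 steps counted.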